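`C/[CH:3]=[CH:7]/[CH2:1][Si:5](F)(F)F>>C[C@H:3]([CH:7]=[CH2:1])[Si:5](F)(F)F`

`F[Si:5](F)(F)[CH2:1]/[CH:7]=[CH:3]/c1ccccc1>>F[Si:5](F)(F)[C@H:3](c1ccccc1)[CH:7]=[CH2:1]`

The pair shown is made of two reactions of a single class: from left to right as drawn, a 1,3-silyl shift of an allylsilane each time.

The single change between the two structures is the group on C3: a methyl group in the methyl member, a phenyl group in the phenyl member. On the left-hand side of each reaction stands an allylsilane: Si5, with its three fluorines, is bonded to the methylene carbon C1, C1 is bonded to C7, and C7 carries a double bond to C3. On the right-hand side stands an isomer with Si5 on C3, while C7 and C1 make up a terminal vinyl group with C1 as its methylene end. In both members the right-hand side has the bond Si5-C3, which the left-hand side lacks, and Si5-C1 is gone. C1-C7 rises to a double bond, and C7-C3 drops to a single bond. The changed group sits directly on an atom whose bonds change, on both sides: on the left-hand side it is a substituent of the alkene carbon C3, and on the right-hand side a substituent of the saturated carbon C3, which also bears Si5 and C7 and is drawn as a stereocentre.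

Only the level changes; the reaction energies stay electronic and in the gas phase; either member's reaction energy is a difference between the reactant and the product, each at its lowest located minimum: right-hand side less left-hand side; lower means more negative or less positive, and a lower member is named only where the two differ by more than 1.0 kcal/mol; the four numbers rest on the structures optimised at B3LYP-D3(BJ)/def2-SVP.

The methyl member has a reaction energy of 3.9 kcal/mol at M06-2X/def2-TZVP, the phenyl member one of 6.0 kcal/mol; the difference comes to 2.1 kcal/mol, and the lower value belongs to the methyl member.

The methyl member's reaction energy at ωB97M-V/def2-TZVP amounts to 3.8 kcal/mol, the phenyl member's to 5.3 kcal/mol; the methyl member's reaction energy is the lower of the two, by 1.5 kcal/mol.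

Run the phenyl member's reaction forwards and the methyl member's backwards, on paper: the energy of that exchange is the phenyl member's reaction energy less the methyl member's.

On going from M06-2X/def2-TZVP to ωB97M-V/def2-TZVP the reaction energy of the methyl member shifts by -0.1 kcal/mol, the one of the phenyl member by -0.7 kcal/mol; the difference was +2.1 kcal/mol and becomes +1.5 kcal/mol: a change of 0.6 kcal/mol.

For 245 pairs from 186 reactions of the class, the median shift of a reaction energy is 0.5 kcal/mol in size, the median change of a difference 0.2 kcal/mol; eight in ten differences change by 0.6 kcal/mol or less; of 123 pairs with a lower member at M06-2X/def2-TZVP, that member is still the lower at ωB97M-V/def2-TZVP in 99, the other one in none, and the call is too close in 24; this pair is part of that count.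

For a pair of the class that was not counted, the difference at M06-2X/def2-TZVP serves as the estimate at ωB97M-V/def2-TZVP, to within 0.6 kcal/mol eight times out of ten; of the 123 ranked pairs the ranking survives in 99; single reaction energies are shifted at least twice as much, 0.5 kcal/mol against 0.2 kcal/mol in the median; the accuracy of either level is not what these counts test.

Held against that rule, this pair's difference changes by 0.6 kcal/mol, within the rule's 0.6 kcal/mol; the ranking is the same both times: the methyl member lies lower at M06-2X/def2-TZVP and at ωB97M-V/def2-TZVP.

How often such an estimate holds was counted on some computed cases of the class; for further cases it may hold less often.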